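Take this step and read it with me, straight from the drawing: `C[C:9](=O)[C:4](C)(O)[C:3]#[CH:6]>>C[C:9](=O)[CH:6]=[C:3]=[C:4](C)O`. What sits on C4? Four groups and no hydrogen: a methyl group, a hydroxyl group, the acetyl group whose carbonyl carbon is C9, and the ethynyl group, attached through C3. And what lies next to C4? On one side stands C9, which bears a methyl group and the carbonyl oxygen. On the other stands C3, joined by a triple bond to C6, and C6 carries the terminal hydrogen. The reactant is a tertiary alcohol with a ketone and an alkyne attached at the same carbon. By its class are meant the steps of two public data sets, computed anew, that share its pattern of bonds formed, broken and changed in order between the same elements.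

Now, which bonds change? Read the labels on both sides. One bond breaks and one forms: C4-C9 breaks, and C9-C6 is the new bond. The acetyl group has left C4 and stands on C6, at the other end of the alkyne. Which atoms take part? C9, C4, C3 and C6, and at the saddle point these reacting atoms form a ring of four atoms. What happens to the carbon chain between C4 and C6? C4-C3 rises to a double bond, and C6-C3, a triple bond as drawn on the left, is a double bond on the right. The product is an allene, and C3 is its middle carbon, with two double bonds and no other group. C4 now bears its methyl and hydroxyl groups beside that double bond, and C6 bears its hydrogen and the acetyl group.

Both barriers are electronic energies in the gas phase, counted from the minimum at the reactant end of the path, on geometries from B3LYP-D3(BJ)/def2-SVP. This step's barrier reads 53.0 kcal/mol at B3LYP/def2-SVP and 52.1 kcal/mol at B3LYP-D3(BJ)/def2-SVP, a move by -0.9 kcal/mol. Of its class 32 steps are computed alike: for them that move has a median of -0.9 kcal/mol, and eight of ten lie between -1.7 kcal/mol and -0.5 kcal/mol: this step lies inside that span. In eight of ten or more of these steps the class's median, added to the barrier at B3LYP/def2-SVP, gave the barrier at B3LYP-D3(BJ)/def2-SVP to within 0.8 kcal/mol: on a next step of the class computed alike allow for that much. For this step too the sum came within the allowance: 52.1 kcal/mol, 0.0 kcal/mol from its barrier at B3LYP-D3(BJ)/def2-SVP; taken as it is, the barrier at B3LYP/def2-SVP misses that at B3LYP-D3(BJ)/def2-SVP by 0.9 kcal/mol; this step is itself among the 32 steps counted.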